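`[cH:8]1ccc2/C(C(=O)N([c:2]2[cH:3]1)C)=N\NC(=S)N[C@@H]1O[C@@H]([C@@H](OC(C)=O)[C@@H]([C@H]1OC(=O)C)OC(C)=O)COC(C)=O.[CH3:4]`

A forecaster's first look at the structures goes to the methyl radical and the ring carbon C3 of the fused benzene ring: `[cH:8]1ccc2/C(C(=O)N([c:2]2[cH:3]1)C)=N\NC(=S)N[C@@H]1O[C@@H]([C@@H](OC(C)=O)[C@@H]([C@H]1OC(=O)C)OC(C)=O)COC(C)=O.[CH3:4]>>O(C(C)=O)C[C@@H]1[C@H]([C@H](OC(=O)C)[C@H]([C@@H](O1)NC(N/N=C1\C2=CC=[CH:8][C@H:3]([C:2]2N(C1=O)C)[CH3:4])=S)OC(C)=O)OC(C)=O`. The step is an attack of a small carbon radical at a ring carbon of a six-membered aromatic ring. One bond forms, C3-C4, and C2-C3 and C3-C8 drop to single bonds in the drawn product. There C3 carries the new methyl group and one hydrogen, and C2 bears the unpaired electron.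

The forecaster reasoned that the sugar and the thiosemicarbazone portion would act mainly as spectators. The forecaster judged the methyl radical small, reactive and roughly neutral in polarity. It expected a cyclohexadienyl radical with spin shared over C2, C8 and the carbon para to C3. The lone pair of the nitrogen on C2 should stabilise the spin there. The lactam carbonyl should tie up part of that lone pair. The forecaster mistakenly thought the conjugated imine would offer a little further delocalisation near the para carbon, but the imine sits meta to C3, where resonance cannot carry the spin into it. On the forecaster's reasoning, these effects should lower the electronic barrier slightly. The forecaster thought the methyl group on the neighbouring nitrogen would add a small penalty at C3. The forecaster expected the bimolecular entropy cost to dominate the free energy barrier. Zero-point changes should add to that cost. The forecaster pictured an early transition state because the addition should be exothermic in electronic terms. It expected the new C3-C4 bond to remain long at that point.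

The zero is the separate molecules, with gas-phase free energy (298 K, 1 atm, low modes after Grimme). A neural network potential named OrbMol v2 provided both geometries and energies. The addition of the methyl radical to C3 has a 19.3 kcal/mol barrier. The blind guess of 15.0 kcal/mol for the barrier proved 4.3 kcal/mol too low. The overall step comes with a reaction energy of -3.9 kcal/mol between the separated, relaxed molecules of both sides. The barrier rests on a single starting conformer.

The geometry around the attacked carbon comes next. The two ring bonds at C3 show C2-C3 of length 1.38 Å at the reactant end and a C3-C8 distance of 1.39 Å at the reactant end. The carbon framework of the adduct has C2-C3 at 1.49 Å at the product end and a C3-C8 distance of 1.50 Å at the path's product end, and the new bond there shows C3-C4 at 1.55 Å at the path's product end. The saddle point has C2-C3 at 1.40 Å at the saddle point and a C3-C8 distance of 1.42 Å in the transition state. Its new bond shows a C3-C4 separation of 2.20 Å in the transition state. The guess of 2.30 Å for C3-C4 lay 0.10 Å too long. The potential aims to copy ωB97M-V/def2-TZVPD. The energy of the separated reactants was raised by four tenths of a kcal/mol, to agree with DFT on steps of this kind.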